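The step reads `Cn1cnnc1Sc1ccc([CH:7]=[O:1])o1.[FeH2:6]<-1<-2(<-[P:2](C)(CC[NH:5]2CC[P]1(C)C)C)<-[C-]#[O+]>>Cn1cnnc1Sc1ccc([CH2:7][O-:1])o1.[FeH+:6]<-1<-2(<-[NH:5](CC[P:2]2(C)C)CC[P]1(C)C)<-[C-]#[O+]`. One end of the drawing is a methyl group on a triazole ring; a sulfur atom joins that ring to a furan ring, and the furan carries the aldehyde C7-O1. The two molecules make up one complex at the start. The other partner centres on the iron Fe6. What sits on the metal? The ligands on Fe6 at the start include carbon monoxide and an amine pincer with two dimethylphosphino arms, and H6a and H6b are hydrides on the same iron. Arrows in the drawing mark ligands that give both electrons of the bond. The amine nitrogen N5 carries H5. OrbMol v2 (a neural network potential) gave both energies and geometries. The complex was taken as a singlet throughout. In kind, the step is a hydride transfer from iron to a carbonyl carbon, which gives an ion pair. The step ends at an ion pair, in which O1 is held by H5 on N5. This is one step of the cycle, from a complex taken as formed. As drawn, C7-H6a forms while Fe6-H6a breaks.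

The forecaster had the structures, the type of step, the method and a remark on the start, and no number. It reasoned that H6a sat opposite the second hydride H6b, that strong donors facing each other weakened each other's bonds, and that H6a was therefore unusually hydridic. It judged that the electron-rich phosphine arms with their methyl groups added to this push, that the single carbon monoxide only partly offset it, and that little stood in the way of the aldehyde. The forecaster saw the amine proton H5 on the same face, ready to hydrogen bond to O1, polarising the carbonyl and then holding the developing alkoxide. The furan, it judged, made the aldehyde somewhat less electrophilic, while the sulfur-linked triazole withdrew mildly and helped carry negative charge. It took charge separation in the gas phase as the main cost, softened by a tight pair held by that hydrogen bond and by electrostatics, and it settled on a moderately uphill step. The barrier it judged modest, the start being a hydrogen-bonded minimum and the hydride activated, with a somewhat late saddle that still kept a long forming bond.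

How large is the barrier? OrbMol v2 aims to copy ωB97M-V/def2-TZVPD; a small network taught at this level on similar steps corrected its electronic energies. The electronic energies include no zero-point energy, and a hydrogen moves in this step. Energies are gas-phase electronic energy, measured from the first minimum. The computation shows an activation barrier of 1.8 kcal/mol. A single arrangement and conformer of the partners was followed, and a lower one may exist. For the barrier the forecast stood at 10.0 kcal/mol, 8.2 kcal/mol too high. The step ends 4.2 kcal/mol below its start. The guess for the end minus the start, 7.0 kcal/mol, lay 11.2 kcal/mol too high. The profile also gives 6.0 kcal/mol for the reverse step. In one direction, forward or back, the barrier lies near the error of the method.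

How long are the forming and breaking bonds? C7-H6a is 1.64 Å in the transition state. For C7-H6a at the saddle point the guess was 1.60 Å, 0.04 Å too short. Fe6-H6a measures 1.62 Å at the transition state. For Fe6-H6a at the saddle point the forecast came to 1.70 Å, 0.08 Å too long. At the transition state O1···H5 stands at 1.82 Å, and at the saddle point N5-H5 reads 1.03 Å. At the saddle point O1-C7 comes to 1.25 Å, and at the transition state Fe6-H6b comes to 1.55 Å. Fe6-N5 is 2.06 Å at the saddle point, and Fe6-P2 is 2.18 Å at the transition state. At the end H6a still bridges to Fe6, although the drawing gives no bond. Bond lengths at the start and the end are left out, as too few were checked.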